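`O=[C:9]=[CH:1]F.C1COC([CH:4]=[O:8])O1>>O=[C:9]1[C@@H:1](F)[C@H:4](C2OCCO2)[O:8]1`

`O=[C:9]=[CH:1]Cl.C1COC([CH:4]=[O:8])O1>>O=[C:9]1[C@@H:1](Cl)[C@H:4](C2OCCO2)[O:8]1`

As drawn, from left to right, either reaction is a [2+2] cycloaddition of a ketene with a carbonyl compound to a beta-lactone.

The fluoro member and the chloro member share their carbonyl partner: an aldehyde whose carbon C4 is doubly bonded to the oxygen O8 and attached to a five-membered ring of three carbon and two oxygen atoms, a cyclic acetal. The attachment point of that ring is the carbon lying between the two ring oxygens, next to the reacting atom C4. The other partner in each member is a ketene: its central carbon C9 is doubly bonded to a terminal oxygen and to C1, and C1 carries one hydrogen and a halogen. Two bonds form in both members: C1-C4 joins the halogen-bearing ketene carbon to the aldehyde carbon, and C9-O8 joins the central ketene carbon to the aldehyde oxygen. C1-C9 drops to a single bond, and C4-O8 drops to a single bond. The one group that is changed is the halogen, fluorine in the fluoro member and chlorine in the chloro member. It sits directly on C1, an atom that receives a new bond. Each product is a four-membered ring of C9, C1, C4 and O8, in which C9 holds the carbonyl oxygen, C1 the hydrogen and halogen, and C4 a hydrogen and the acetal ring.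

Which barrier is the lower is said only for gaps over 1.0 kcal/mol; a barrier means, for both members, the height above the separated molecules; all barriers here come from one level, B3LYP-D3(BJ)/def2-SVP, in the gas phase; no structure is optimised anew for the other kind of energy: geometries and harmonic frequencies are those of B3LYP-D3(BJ)/def2-SVP; a free energy here means 298.15 K and an ideal gas at 1 atm for every molecule; two freely moving molecules have become one body at the saddle point, which trades translation and rotation for vibration, and the free energy counts this trade where the electronic energy does not.

For the fluoro member the barrier in electronic energy is 5.8 kcal/mol, for the chloro member it is 10.8 kcal/mol; between the two lies a gap of 5.0 kcal/mol, the fluoro member being the lower.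

In free energy, the fluoro member has a barrier of 19.8 kcal/mol and the chloro member one of 25.5 kcal/mol; the fluoro member's is the lower by 5.7 kcal/mol.

The change from electronic energy to free energy moves the fluoro member's barrier by +14.0 kcal/mol and the chloro member's by +14.7 kcal/mol; the gap between the two, counted as the chloro member's barrier less the fluoro member's, changes from +5.0 kcal/mol to +5.7 kcal/mol, by 0.7 kcal/mol.

With 461 pairs of 357 reactions of this class counted, a single barrier moves by a median of 14.1 kcal/mol, the gap of a pair by a median of 0.3 kcal/mol, signs left aside; eight of ten gaps keep within 0.8 kcal/mol; where the gap is called in electronic energy, in 338 pairs, the order holds in free energy in 325, turns in none and is too close to call in 13; this pair is among those counted.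

Should a further pair of this class come up, carry the gap over from electronic energy to free energy unchanged and allow 0.8 kcal/mol, which covers eight cases of ten; the barriers themselves move at least twice as far: 14.1 kcal/mol in the median against 0.3 kcal/mol; what is counted is how the change of the kind of energy carries through a pair, not the error of the harmonic treatment.

This pair's gap moves by 0.7 kcal/mol, within the 0.8 kcal/mol that eight of ten keep; and the order stands: the lower barrier is the fluoro member's in electronic energy and in free energy.

How often such an estimate holds was counted on some computed cases of the class; for further cases it may hold less often.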